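Every bond in this molecule stays in place across the step, and the start and the end are drawn alike: the same lactam ring, the same amino chain out to the nitropyridine ring, the same pair of chlorines. Here is the molecule: `[cH:1]1[c:9]([c:2](cc(Cl)c1)[Cl:8])-[c:3]1[c:6](ccc([n:5]1)NC[C@H](C)Nc1ccc(c(N)n1)[N+](=O)[O-])[N:7]1C(=O)CN(C)CC1`. The moving part is C3-C9, the bond that joins the central pyridine ring to the dichlorophenyl ring. What happens here is a rotation around the bond linking two aromatic rings, through the flat form. What flanks that bond on each side? Around C3-C9, C2 bears a chlorine, C1 bears a hydrogen, C6 bears a nitrogen substituent and N5 is bare. And which neighbours meet on the way through? In the flat form C6 lines up with C1, and N5 with C2. The neural network potential OrbMol v2 supplied both energies and geometries.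

The forecaster studied the drawing and saw substantial groups on half of the flanking positions. The rings were therefore judged to start strongly twisted, with the lactam standing out of the pyridine plane and some conjugation holding the twist short of perpendicular. This flat passage seemed the easier of the pair, as it kept the chlorine away from the lactam. H1 was pictured pressing against N7 and its ring, much as in a biaryl with one ortho substituent, with some relief if the lactam turned and bent away. Cl8 was thought to meet the lone pair of N5 with little bulk but with electrostatic repulsion between electron-rich atoms. Splaying at C3 and C9 was expected to absorb part of the cost, and regained conjugation to offset little. The forecaster settled on a moderate barrier, far below that of a locked biaryl.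

The calculation comes next. The potential stands in for ωB97M-V/def2-TZVPD. What do the rings do along the path? The angle between the two ring planes moves from about 70° through 1° at the saddle point to about 65°. For the twist at the start the forecast came to 65°, about 5° too narrow. Where do the atoms meet? Where C6 passes C1, the nearest approach is N7···H1 at 2.09 Å. At the transition state, where N5 meets C2, N5···Cl8 is down to 2.86 Å. How does the frame around the bond respond? The angle C3-C9-C2 reads 125° at the saddle point, against 122° at the start and 123° at the end. C3-C9 runs from 1.49 Å through 1.51 Å in the transition state to 1.49 Å. Barriers start from the starting minimum, in gas-phase electronic energy. On that scale the path crosses a 13.3 kcal/mol barrier. The path was followed from one starting conformer. For the barrier the forecast came to 12.0 kcal/mol, 1.3 kcal/mol too low. How does the far side compare? The profile also carries a barrier of 10.9 kcal/mol for the way back, and the second minimum sits 2.4 kcal/mol above the first. A second flat form, C6 beside C2, was left out.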